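In `C/[N:7]=[C:1](\C(F)(F)F)[CH-:5][N+:4]#[C:6]C(F)(F)F>>C[n:7]1[c:1](C(F)(F)F)[cH:5][n:4][c:6]1C(F)(F)F`, a methyl group sits on N7 and a trifluoromethyl group on C6, the two atoms that the new bond joins. A second trifluoromethyl group sits on C1, the neighbour of N7. C5, the neighbour of C1, carries one hydrogen and the formal negative charge, and N4, between C5 and C6, carries the formal positive charge. C6-N7 forms in this step. In the product drawn with alternating bonds, C5-C1 rises to a double bond, C1-N7 drops to a single bond and N4-C6 drops from a triple to a double bond. The product is a five-membered ring. The step drawn here, read from left to right, is a ring closure of a C-imidoyl nitrile ylide to an imidazole.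

How high is the saddle point between the two ends of this path, and what exactly does that figure count? One saddle point can be quoted as several numbers, each of them correct: which kind of energy is meant, and counted from where? Throughout this discussion, the level is ωB97M-V/def2-TZVP//B3LYP-D3(BJ)/def2-SVP in the gas phase, the energies are given in electronic energy and a barrier is counted from the reactant at its lowest located minimum, unless something else is named. On that basis the closure faces a 1.3 kcal/mol barrier in electronic energy above the reactant at its lowest located minimum at ωB97M-V/def2-TZVP//B3LYP-D3(BJ)/def2-SVP in the gas phase.

Zero-point energy is the first term to enter, and with it the closure faces a 1.2 kcal/mol barrier in electronic energy with zero-point energy above the reactant at its lowest located minimum at ωB97M-V/def2-TZVP//B3LYP-D3(BJ)/def2-SVP in the gas phase. At B3LYP-D3(BJ)/def2-SVP in the gas phase, electronic energy with zero-point energy in place of electronic energy moves the barrier, counted from the reactant at its lowest located minimum, by 0.1 kcal/mol: the two values count as about the same. Enthalpy comes next, and the calculation assigns the step a 0.6 kcal/mol barrier in enthalpy above the reactant at its lowest located minimum at ωB97M-V/def2-TZVP//B3LYP-D3(BJ)/def2-SVP in the gas phase. At B3LYP-D3(BJ)/def2-SVP in the gas phase, enthalpy in place of electronic energy moves the barrier, counted from the reactant at its lowest located minimum, by 0.7 kcal/mol: the two values count as about the same. Free energy is the next kind, and the harmonic treatment gives the step a 2.3 kcal/mol barrier in free energy (harmonic, 1 atm) above the reactant at its lowest located minimum at ωB97M-V/def2-TZVP//B3LYP-D3(BJ)/def2-SVP in the gas phase. A different treatment of the low modes yields a 1.9 kcal/mol barrier in free energy (low modes after Grimme, 1 atm) above the reactant at its lowest located minimum at ωB97M-V/def2-TZVP//B3LYP-D3(BJ)/def2-SVP in the gas phase. At B3LYP-D3(BJ)/def2-SVP in the gas phase, free energy (low modes after Grimme, 1 atm) in place of electronic energy moves the barrier, counted from the reactant at its lowest located minimum, by 0.6 kcal/mol: the two values count as about the same.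

The standard state of a free energy names the reference to which each species is referred, and for a dissolved species that reference is a fixed concentration. Referred to such a concentration, the harmonic treatment comes out as a 2.3 kcal/mol barrier in free energy (harmonic, 1 M) above the reactant at its lowest located minimum at ωB97M-V/def2-TZVP//B3LYP-D3(BJ)/def2-SVP in the gas phase. The low-mode treatment on that standard state comes out as a 1.9 kcal/mol barrier in free energy (low modes after Grimme, 1 M) above the reactant at its lowest located minimum at ωB97M-V/def2-TZVP//B3LYP-D3(BJ)/def2-SVP in the gas phase. At B3LYP-D3(BJ)/def2-SVP in the gas phase, free energy (low modes after Grimme, 1 M) in place of electronic energy moves the barrier, counted from the reactant at its lowest located minimum, by 0.6 kcal/mol: the two values count as about the same.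

A barrier also needs a zero. The figures so far start from the reactant at its lowest located minimum. The minimum at the reactant end of the path is a starting point of its own. Counted from it, the closure faces a 1.3 kcal/mol barrier in electronic energy above the minimum at the reactant end of the path at ωB97M-V/def2-TZVP//B3LYP-D3(BJ)/def2-SVP in the gas phase.

Where does the step lead? The closure comes with a -67.8 kcal/mol reaction energy in electronic energy between the minima at the two ends of the path at B3LYP-D3(BJ)/def2-SVP in the gas phase. The step ends with a -73.1 kcal/mol reaction energy in electronic energy between the minima at the two ends of the path at ωB97M-V/def2-TZVP//B3LYP-D3(BJ)/def2-SVP in the gas phase.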